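Which bonds have to be made and broken here? Look at `CS[C:7](=[S:9])[O:1][c:6]1ccccc1-c1ccccc1Cl>>CS[C:7]([S:9][c:6]1ccccc1-c1ccccc1Cl)=[O:1]`: you have to make C6-S9 and break C6-O1. As drawn, from left to right, this step is a 1,3 shift of an aryl group from oxygen to sulfur in O-aryl thiono compounds.

Start on the left of the arrow. What is the reactant? Its centre is the carbon C7, and C7 has three partners: S9 by a double bond, O1 by a single bond, and the sulfur of a methylthio group. S9 has C7 as its one partner, so it is a terminal sulfur. O1 has two partners, C7 and C6. And what is C6? It is a carbon of a benzene ring. The ring atom next to C6 carries a second benzene ring, joined through a carbon-carbon bond, and this second ring has a chlorine on the carbon beside that junction. Reading from the ring, you can now trace the chain of reacting atoms: C6, O1, C7, S9, with S9 as its end atom. Neither side of the arrow carries a formal charge.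

What is new on the right? The new bond C6-S9 ties the ring carbon directly to sulfur, and S9 now bears two carbons, C6 and C7. C7-S9 drops to a single bond. O1-C7 rises to a double bond, and O1 is now a terminal oxygen on C7.

Both barriers are electronic energies in the gas phase, counted from the reactant at its lowest located minimum, on geometries from B3LYP-D3(BJ)/def2-SVP. At M06-2X/def2-TZVP this step's barrier is 46.0 kcal/mol, at ωB97M-V/def2-TZVP 43.2 kcal/mol: a move by -2.8 kcal/mol. The median move among 253 steps of its class computed alike is -2.6 kcal/mol; eight of ten of those steps lie between -2.8 kcal/mol and -2.4 kcal/mol: this step lies at the lower edge of that span. For a next step computed alike, put the ωB97M-V/def2-TZVP barrier at the M06-2X/def2-TZVP barrier plus the class's median, allowance 0.2 kcal/mol: for eight of ten or more of the counted steps the allowance was enough. For this step the sum of 46.0 kcal/mol and the median is 43.4 kcal/mol; the barrier at ωB97M-V/def2-TZVP is 43.2 kcal/mol, 0.2 kcal/mol away, within the allowance; without the median the distance is 2.8 kcal/mol. This step belongs to the 253 steps counted.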